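`[n:3]1[n:9](-[c:6]2[cH:7]ccc3[c:2]2[cH:8]ccc3)[c:4]([CH3:1])c(C(=O)Nc2nc3ccccc3cc2)n1`

Start with the rings: a triazole and a naphthalene, joined by the single bond N9-C6, while an amide arm on the triazole carries a quinoline out to the side. Here is the molecule: `[n:3]1[n:9](-[c:6]2[cH:7]ccc3[c:2]2[cH:8]ccc3)[c:4]([CH3:1])c(C(=O)Nc2nc3ccccc3cc2)n1` Your question was what it costs to swing one ring past the other about that bond. The step is the passage of two linked aromatic rings through one plane. Around N9-C6, C2 belongs to a fused ring, C7 bears a hydrogen, C4 bears a methyl group and N3 is bare. Behind the coordinates and energies stands OrbMol v2, which is a neural network potential.

The forecaster judged that this way through was the cheaper one, pairing the methyl group with H7 and setting N3 against the peri hydrogen H8, whereas methyl against H8 would have been far worse. It reckoned that the methyl group pressing on H7 would cost the most, while the lone pair of N3 meeting H8 looked tight but partly softened by weak electrostatic attraction. It noted that a five-membered ring splays its substituents outward, easing these contacts, and that bending at N9 and C6 with a little methyl rotation would relieve more. The conjugation gained between the rings in the flat form seemed modest, offsetting only a little of the strain. For the starting shape, it reasoned that the methyl group and H8 together would push the rings towards perpendicular, with weak conjugation and the attraction between N3 and H8 tilting them a little off.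

Here is what the calculation found along the path. The potential imitates ωB97M-V in def2-TZVPD. The twist about N9-C6 goes from about 75° through 0° at the top to about 75°. At the top C4 faces C7 and N3 faces C2. The dihedral angle C4-N9-C6-C2 measures 180° at the top. Where C4 passes C7, H1···H7 closes to 2.00 Å at the top, and on the edge where N3 faces C2, the closest contact at the top is N3···H8 at 2.07 Å. N9-C6 moves from 1.43 Å through 1.45 Å at the top to 1.43 Å, and the angle C4-N9-C6 is 128° at the outset, 131° at the top and 128° at the finish.

Now for your question. Barriers count from the starting minimum, in gas-phase electronic energy. The answer is an 11.2 kcal/mol barrier. The barrier is that of one starting conformer. The end lies at 0.0 kcal/mol against the start, which counts as level. On the barrier the forecaster said 8.0 kcal/mol, which is 3.2 kcal/mol too low. The forecast of 78° for the twist at the start was about 3° too wide. Only this passage was computed, not the one that brings C4 past C2.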